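As drawn, a formyl group stands next to a methylene carbon that bears an amino group in one molecule, and a methylamino group stands on the carbon of an amidine in the other: `[H]/[N:8]=[CH:7]\NC.O=[CH:2][CH2:5][NH2:1]>>[NH:1]=[CH2:5].CN[CH:7]([NH2:8])[CH:2]=O`.

A class means here the same pattern of bonds that form, break or change their order, between the same elements; its members are steps of two public data sets, computed anew.

One molecule, `[H]/[N:8]=[CH:7]\NC`, is an amidine. Its carbon C7 bears one hydrogen and the methylamino group, and it is double-bonded to N8, which carries one hydrogen. The other molecule, `O=[CH:2][CH2:5][NH2:1]`, is aminoacetaldehyde. Its aldehyde carbon C2 bears the oxygen and one hydrogen and is bonded to the methylene carbon C5. C5 in turn bears the amino nitrogen N1, which carries H1 and another hydrogen. Neither molecule has a ring or a formal charge.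

Two bonds form in this step. C2-C7 joins the aldehyde carbon to the amidine carbon, and H1-N8 places the amino hydrogen on the amidine's doubly bonded nitrogen. Two bonds break: C5-C2, the carbon-carbon bond of aminoacetaldehyde, and N1-H1. C5-N1 rises to a double bond, and C7-N8 drops to a single bond. The aldehyde oxygen, the methylamino nitrogen and its methyl group stand outside the bonds that change.

The products are two molecules. In `[NH:1]=[CH2:5]`, methanimine, the new feature is the double bond between C5 and N1. In `CN[CH:7]([NH2:8])[CH:2]=O`, C7 now bears the formyl group and an amino group beside its methylamino group and its hydrogen. At the saddle point the reacting atoms form a ring of six atoms: C2, C7, N8, H1, N1 and C5.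

On geometries from B3LYP-D3(BJ)/def2-SVP throughout: electronic energies in the gas phase, with barriers from the separated molecules.

This step's barrier is 65.9 kcal/mol at B3LYP/def2-SVP and 59.6 kcal/mol at B3LYP-D3(BJ)/def2-SVP: it moves by -6.3 kcal/mol.

Of its class 88 steps are computed alike: for them that move has a median of -7.2 kcal/mol, and eight of ten lie between -8.4 kcal/mol and -5.7 kcal/mol: this step lies inside that span.

What to allow for on a next step of this class computed alike: 1.5 kcal/mol around the barrier at B3LYP/def2-SVP with the class's median added, as in eight of ten or more of these steps.

This step's own sum, 58.7 kcal/mol, misses its barrier at B3LYP-D3(BJ)/def2-SVP by 0.9 kcal/mol: within the allowance; without the median added the miss is 6.3 kcal/mol; this step is one of the 88 steps counted.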